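Notes to self, so I can rebuild this step later from the structures alone.

Reactant end of the path: two separate molecules. One is `COC(=O)C[C:9]#[N+:3][S-:5]`. Reading along it: a methyl ester, a methylene group, then C9, triple-bonded to N3, with S5 as the terminal atom. N3 carries a formal positive charge and S5 a formal negative one. The other molecule is `c1coc([CH:6]=[CH2:2])n1`, an oxazole ring carrying a vinyl group. C6 is the vinyl carbon attached to the ring, and C2 is the terminal methylene carbon.

The whole step as drawn: `COC(=O)C[C:9]#[N+:3][S-:5].c1coc([CH:6]=[CH2:2])n1>>COC(=O)C[C:9]1=[N:3][S:5][C@H:6](c2ncco2)[CH2:2]1`

The step drawn here, read from left to right, is a 1,3-dipolar cycloaddition of a nitrile sulfide to an alkene.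

Now compare the two sides atom by atom. C9 and C2 are unbonded on the left and joined on the right, and S5 and C6 are likewise. That makes C9-C2 and S5-C6 the two new bonds. C2-C6 drops to a single bond. C9-N3 is drawn triple on the left and double on the right. Walking round the new ring gives C9, N3, S5, C6, C2 and back to C9. The pairing to remember: the carbon end of the one molecule goes to the terminal carbon of the other, and the sulfur end goes to the carbon bearing the oxazole.

The product carries a five-membered ring holding one nitrogen and one sulfur. In it, N3 and S5 have lost their formal charges, and C6 is drawn as a stereocentre. The ester group and the oxazole ring are the same on both sides.

What I want to pin down: Where on the path does the transition state lie? How long are the two new contacts there, and what bond orders do they carry? How high is the barrier? What does the reaction energy come to? And do the two new bonds change together or one after the other?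

Conventions for everything below: barriers are counted from the complex of the two partners; unless something else is named they are given in electronic energy, in the gas phase, at B3LYP-D3(BJ)/def2-SVP. Also, bond orders are Wiberg bond orders in the IAO basis and charges are IAO charges.

Start with the saddle point. The transition state lies at 27% of the stretch of the path in which the bonds change, and judged by how far the bond changes have come, the transition state is early.

At that spot the distances to read are C9-C2 and S5-C6, each with its bond order. 27% into the stretch of the path in which the bonds change, the electronic energy at B3LYP-D3(BJ)/def2-SVP in the gas phase stands at 10.7 kcal/mol above the complex of the two partners; C9-C2 is 2.19 Å long (bond order 0.30), S5-C6 is 2.91 Å long (0.19).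

For the height of this saddle point, the calculation has a barrier in electronic energy above the complex of the two partners at B3LYP-D3(BJ)/def2-SVP in the gas phase that comes to 10.7 kcal/mol, and right beside it stands a barrier in electronic energy above the complex of the two partners at ωB97M-V/def2-TZVP//B3LYP-D3(BJ)/def2-SVP in the gas phase that comes to 14.5 kcal/mol.

Next place to look: the same two contacts on the product side of the saddle, with the five ring atoms still the ones to keep in view. 76% into the stretch of the path in which the bonds change, the electronic energy at B3LYP-D3(BJ)/def2-SVP in the gas phase stands at 14.7 kcal/mol below the complex of the two partners; C9-C2 is 1.55 Å long (bond order 0.94), S5-C6 is 2.44 Å long (0.65).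

The point at 76% of that stretch is not the path's end: its energy stands 18.6 kcal/mol above the minimum at the product end of the path. The calculation gives a reaction energy of -33.3 kcal/mol in electronic energy between the minima at the two ends of the path at B3LYP-D3(BJ)/def2-SVP in the gas phase.

Do the two new bonds change together or one after the other? C9-C2 reaches half of its change at 37% of the stretch of the path in which the bonds change, and S5-C6 reaches half of its change at 53% of that stretch. Along the path C9-C2 changes before S5-C6. B3LYP-D3(BJ)/def2-SVP puts this step's reaction energy too high: on the same geometries ωB97M-V/def2-TZVP gives -43.9 kcal/mol.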